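`CCO/[CH:8]=[CH:1]/[CH2:6][B:3](Cl)Cl>>CCO[C@@H:8]([CH:1]=[CH2:6])[B:3](Cl)Cl`

`C[Si](C)(C)/[CH:8]=[CH:1]/[CH2:6][B:3](Cl)Cl>>C[Si](C)(C)[C@H:8]([CH:1]=[CH2:6])[B:3](Cl)Cl`

Each of the two reactions drawn here, read from left to right, is a 1,3-borotropic shift of an allylboron compound.

Same in both: a three-carbon chain C6, C1, C8 with the boron atom B3 on its methylene end C6, two chlorines on B3, and a double bond between C1 and C8. Each reactant is an allylboron compound with a neutral, three-bonded boron. Bond changes, told once for both: B3-C8 forms and B3-C6 breaks, which puts boron on the opposite end of the chain. In the same step C1-C8 drops to a single bond and C6-C1 rises to a double bond. Both chlorines stay on B3.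

The one change is the group on C8. In the ethoxy member it is an ethoxy group, joined to C8 through oxygen. In the trimethylsilyl member it is a trimethylsilyl group, joined to C8 through silicon, which carries three methyl groups. Either way the group sits directly on a reacting atom: C8 is the carbon that takes on the new bond to B3, and it keeps the group throughout.

Each product is again an allylboron compound. C8 now holds B3, the group, one hydrogen and C1, and C6 is a terminal methylene double-bonded to C1. C8 is a stereocentre as drawn in both products.

For either member a barrier is the height above the reactant at its lowest located minimum; electronic energy and the gas phase apply to every barrier here; at 1.0 kcal/mol or less a gap counts as too close to call; the geometries come from B3LYP-D3(BJ)/def2-SVP for both levels.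

At B3LYP/def2-SVP the barrier is 31.9 kcal/mol for the ethoxy member and 24.7 kcal/mol for the trimethylsilyl member; the trimethylsilyl member's is the lower by 7.2 kcal/mol.

For the ethoxy member the barrier at B3LYP-D3(BJ)/def2-SVP is 28.6 kcal/mol, for the trimethylsilyl member it is 21.2 kcal/mol; between the two lies a gap of 7.4 kcal/mol, the trimethylsilyl member being the lower.

Going from B3LYP/def2-SVP to B3LYP-D3(BJ)/def2-SVP, the barrier of the ethoxy member moves by -3.3 kcal/mol, that of the trimethylsilyl member by -3.5 kcal/mol; taken as the trimethylsilyl member's barrier less the ethoxy member's, the gap is -7.2 kcal/mol at B3LYP/def2-SVP and -7.4 kcal/mol at B3LYP-D3(BJ)/def2-SVP, a move of 0.2 kcal/mol.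

Across 90 counted pairs of 91 reactions in this class, the median size of a barrier's move is 2.5 kcal/mol, that of a gap's move 0.8 kcal/mol; 1.1 kcal/mol or less is the move of eight gaps in ten; the order that is called at B3LYP/def2-SVP, in 57 pairs, stands at B3LYP-D3(BJ)/def2-SVP in 52, is turned round in none and is too close to call in 5; this pair is among those counted.

If a further pair of this class is in question, the gap at B3LYP-D3(BJ)/def2-SVP is usually found within 1.1 kcal/mol of the gap at B3LYP/def2-SVP; the barriers themselves move at least twice as far: 2.5 kcal/mol in the median against 0.8 kcal/mol; how true either level is lies outside these numbers.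

The gap of this pair moves by 0.2 kcal/mol, which lies within the 1.1 kcal/mol that covers eight cases of ten; the order of the two holds, with the trimethylsilyl member the lower at B3LYP/def2-SVP as at B3LYP-D3(BJ)/def2-SVP.

How often such an estimate holds was counted on some computed cases of the class; for further cases it may hold less often.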